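The case under discussion is `O=C(Nc1cccc([C:4]#[CH:3])c1)c1cn(Cc2ccccc2)nn1.COc1ccc([N:1]=[N+:2]=[N-:6])cc1>>COc1ccc(-[n:1]2[c:4](-c3cccc(NC(=O)c4cn(Cc5ccccc5)nn4)c3)[cH:3][n:6][n:2]2)cc1`. C4 carries the aryl ring of the substrate, with the amide nitrogen meta to the alkyne on that ring, and C3 is the terminal alkyne carbon, bearing hydrogen. In the anisyl azide, N1 carries the para-methoxyphenyl ring, N2 is the central nitrogen and N6 the terminal one. The reaction is a cycloaddition of an azide to a terminal alkyne that gives the 1,5-triazole. C3-N6 and C4-N1 form, and as drawn no bond breaks. C3-C4 is a triple bond in the substrate, and N1-N2 and N2-N6 belong to the azide unit. In the product the substituted atoms C4 and N1 are bonded to each other, so the aryl ring and the anisyl ring stand on neighbouring ring atoms. The energies and geometries are those of OrbMol v2, a neural network potential. The potential stands in for ωB97M-V with def2-TZVPD. A small network trained on like steps at the potential's target DFT level corrected both geometries and energies.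

How far apart do the reacting atoms stand at the saddle point, and which of the new bonds is the longer there? In the optimised structure, C4-N1 at the transition state, 2.18 Å, is longer than C3-N6, 2.10 Å. The computed product has C3-N6 measuring 1.36 Å at the product end of the path and C4-N1 measuring 1.36 Å at the product end of the path.

Bond orders (Wiberg) and charges are those of GFN2-xTB. How far have the bonds changed at the saddle point? For the new bonds, the computation shows C3-N6 with a bond order of 0.29 at the saddle and C4-N1 with a bond order of 0.21. The former alkyne unit shows C3-C4 with a bond order of 2.54. The azide unit shows N1-N2 with a bond order of 1.46 and N2-N6 with a bond order of 2.06. All of this describes a single structure, the transition state.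

How high does that structure lie? Here, counting starts at the complex of the two partners, with gas-phase electronic energy. The computation gives a barrier that comes to 27.6 kcal/mol. And where does the step finish? The calculated step closes with a -63.3 kcal/mol reaction energy, between the path's two minima. Just one starting conformer and arrangement of the partners was followed.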